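Take nothing on trust; begin with the drawings. The first reaction is `O[c:9]1[cH:4][n:13][nH][c:1]1O>>O[C:9]1=[CH:4][N:13]2N[C@:1]21O`, and the second reaction is `Cc1[n:7][cH:10][nH:11][cH:2]1>>CC1=[C-:2][NH2+:11][CH:10]=[N:7]1`. Which barrier is the higher, that of the dihydroxypyrazole closing a bond across its own ring or that of the methylimidazole passing a hydrogen from carbon to the neighbouring nitrogen, when it is read in electronic energy and when it is read in free energy?

Before any answer, the structures have to be read atom by atom. The reactant of the first reaction is `O[c:9]1[cH:4][n:13][nH][c:1]1O`. It is a five-membered ring made of three carbons and two nitrogens that stand next to each other. Going round it by the labels: C9 bears a hydroxyl group, C4 bears a hydrogen, N13 is the nitrogen with no hydrogen, then comes the unlabelled nitrogen with its hydrogen, and C1 bears the other hydroxyl group and joins back to C9. C1 and N13 are not bonded at the start; the unlabelled nitrogen stands between them. The product is `O[C:9]1=[CH:4][N:13]2N[C@:1]21O`. C1-N13 forms, and it is the one bond of this reaction that is new. Nothing breaks. The new bond divides the old ring into a three-membered ring and a four-membered ring that share it. The one ring holds C1, N13 and the nitrogen with the hydrogen; the other holds C1, C9, C4 and N13. The drawing changes elsewhere too: C1-C9 drops to a single bond, C9-C4 rises to a double bond, and C4-N13 drops to a single bond. C1 now has four different neighbours and is drawn as a stereocentre. Both hydroxyl groups, the hydrogen on C4 and the hydrogen on nitrogen stay where they were. Every hydrogen keeps its partner.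

The reactant of the second reaction is `Cc1[n:7][cH:10][nH:11][cH:2]1`. It too is a five-membered ring of three carbons and two nitrogens, but here a carbon separates the nitrogens. A methyl group stands on an unlabelled ring carbon. That carbon is joined on one side to N7, the nitrogen with no hydrogen, and on the other to C2, which carries H2. C10, with its own hydrogen, lies between N7 and N11, and N11 carries a hydrogen and is joined to C2. The product is `CC1=[C-:2][NH2+:11][CH:10]=[N:7]1`. C2-H2 breaks and N11-H2 forms: the hydrogen moves over to the atom next door. The ring stays a ring of the same size, and no new ring appears. What is new is a pair of formal charges: C2, left with two neighbours, is drawn with a minus sign, and N11, now with two hydrogens, with a plus sign. In the drawing C2-N11 drops to a single bond, N11-C10 drops to a single bond, and C10-N7 rises to a double bond. The methyl group and the hydrogen on C10 are untouched.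

Read off the drawings alone, the likenesses are these. Each reaction starts from a five-membered ring with two nitrogens, each keeps all its atoms in one molecule, and each ends with plainly drawn single and double bonds in place of the ring's alternating ones. The unlikenesses are several. The one ring bears two hydroxyl groups and the other a methyl group; the nitrogens are neighbours in the one and apart in the other; the one product is a neutral fused bicycle with a new bond between ring atoms, while the other keeps its ring and carries two formal charges. On the point that a sceptic checks next, in the second reaction a hydrogen is among the atoms whose bonds form or break, in the first reaction none is; both start from one molecule and end as one.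

All barriers here stand at ωB97M-V/def2-TZVP on geometries from B3LYP-D3(BJ)/def2-SVP in the gas phase; each barrier is counted from the minimum at the reactant end of the path. A frequency calculation at B3LYP-D3(BJ)/def2-SVP gives the zero-point and thermal terms; the temperature is 298.15 K. From electronic energy to free energy, the first reaction's barrier in kcal/mol reads 92.4 (electronic energy), 89.7 (zero-point energy added), 89.6 (enthalpy), 89.6 (free energy, harmonic, 1 atm), 89.6 (free energy, low modes after Grimme, 1 M). For the second reaction, in kcal/mol: 92.5 in electronic energy, 88.5 with zero-point energy, 88.5 as an enthalpy, 88.5 as a free energy (harmonic, 1 atm), 88.5 as a free energy (low modes after Grimme, 1 M). Moving the standard state from 1 atm to 1 M leaves both free-energy barriers as they are: in each reaction one species goes in and one saddle point comes out. Apart from the standard state, the last step moves the first reaction's barrier by 0.0 and the second's by 0.0 kcal/mol: the low modes' treatment after Grimme.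

For the ring closure, in which every hydrogen keeps its partner, among the 5,257 reactions from one molecule with no hydrogen among the atoms whose bonds form or break the zero-point step has a median of -1.9 and its first and last tenth at -3.3 and -0.8 kcal/mol: the first reaction's, -2.7 kcal/mol, lies between these two tenths. With the shift of H2 from C2 to N11 set among its own kind, among the 624 reactions from one molecule, where a hydrogen goes from carbon to nitrogen, the zero-point step has a median of -3.9 and its first and last tenth at -4.9 and -3.1 kcal/mol: the second reaction's, -4.0 kcal/mol, lies between these two tenths. Between the closure and the shift, adding zero-point energy moves the second reaction's barrier by -4.0 and the first reaction's by -2.7 kcal/mol: the second reaction's step is the lower by 1.3 kcal/mol. Count the bonds to hydrogen off the drawings, four in the dihydroxypyrazole and six in the methylimidazole: above 2,500 cm-1 the first reaction has four modes in the reactant and four at the saddle point, the second six and five; in both the first count equals the number of bonds to hydrogen atoms. C2-H2 is the bond that breaks, and the modes above 2,500 cm-1 move the first reaction's barrier by -0.6 and the second's by -4.8 kcal/mol: the second reaction's part is the lower by 4.2 kcal/mol; all other modes together move the first's by -2.1 and the second's by +0.8 kcal/mol. Looking beyond one pair, the zero-point step is the lower where a hydrogen is among the atoms whose bonds form or break, as in 79 of 100 pairs of this kind. In the second reaction the bond to hydrogen that is being broken has lost its stiff stretch at the saddle point: that motion has become the way over the barrier; half a quantum of a stretch near 3,000 cm-1, some 4 kcal/mol, is no longer there to be paid. Back to the question asked of the pyrazole and the imidazole: in electronic energy the two barriers lie within 1.0 kcal/mol of each other; in free energy (low modes after Grimme, 1 M) the first reaction's is the higher by 1.1 kcal/mol.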